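In `C[Si](C)(C)C/[C:4]([CH3:1])=[CH:7]/[CH:2]=[O:6]>>C[Si](C)(C)C[C:4](=[CH2:1])/[CH:7]=[CH:2]\[OH:6]` the bond to make is H1-O6 and the bond to break is H1-C1. The step drawn here, read from left to right, is a [1,5] sigmatropic shift of hydrogen from a methyl group, cis to the carbonyl group, to the oxygen of an enone or enal, giving a dienol.

The starting material is an aldehyde with a carbon-carbon double bond next to the carbonyl group. O6 is the carbonyl oxygen and bears no hydrogen. C2 is the carbonyl carbon; it carries one hydrogen and is joined to C7. C7 carries one hydrogen and is double-bonded to C4. C4 bears two carbon groups: the methyl group of C1, which holds H1 among its three hydrogens, and a methylene group that carries a trimethylsilyl group. As drawn, C1 and C2 stand cis across C4-C7. The chain from C1 to O6 runs through C4, C7 and C2.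

The product is a dienol. C1-C4 rises to a double bond, and C1 is now a methylene end with two hydrogens. C4-C7 drops to a single bond. C7-C2 rises to a double bond, and C2-O6 drops to a single bond. O6 now bears the former H1 as a hydroxyl group, and it stands cis to C4 across the new C7-C2 double bond.

The two barriers are taken from the reactant at its lowest located minimum; one level serves throughout, B3LYP-D3(BJ)/def2-SVP, for geometries and harmonic frequencies too; free energies are for an ideal gas at 1 atm, 298.15 K; in this class one molecule passes through the saddle point. The Gibbs free energy of activation is the electronic barrier plus the changes in zero-point energy and thermal enthalpy, plus the entropy term, which is minus the temperature times the change in entropy. This step shows 26.5 kcal/mol as electronic barrier and 24.7 kcal/mol in free energy, hence a correction of -1.8 kcal/mol. 225 steps counted for the class: a median correction of -1.6 kcal/mol, four in five between -2.0 kcal/mol and -1.2 kcal/mol; this step's correction lies inside that range. To estimate a further step of this class, take 1.6 kcal/mol off its electronic barrier and expect to be within 0.4 kcal/mol, as for at least four in five counted steps. The rule's answer for this step is 24.9 kcal/mol, the calculated barrier 24.7 kcal/mol; they part by 0.2 kcal/mol: inside the margin.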